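`CCC/[C:4]([CH2:1]CC)=[O+:9]/[O-:7]`

H1-O7 has to be made and H1-C1 has to be broken, and a sceptic wants both of them checked against the drawing. The reaction as drawn is `CCC/[C:4]([CH2:1]CC)=[O+:9]/[O-:7]>>CCC/[C:4](=[CH:1]/CC)[O:9][OH:7]`. The step drawn here, read from left to right, is a 1,4-shift of a hydrogen from the syn alkyl group of a carbonyl oxide to its end oxygen.

Check the left side atom by atom. C4 carries a propyl chain, C1 and O9. C4-O9 is drawn as a double bond, and O9 bears a formal positive charge. O7 is bonded to O9 and bears a formal negative charge. C1 carries an ethyl group, C4 and two hydrogens, and one of those hydrogens is H1. Now the right side. C1-C4 is drawn double there, and C4-O9 is drawn single. O9 and O7 carry no formal charge any more, and the former H1 stands on O7. The ethyl group stays on C1 and the propyl chain stays on C4. The drawing thus demands that C1-C4 rises to a double bond and that C4-O9 drops to a single bond in the same step as the shift of H1.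

A drawing gives the two ends of the path; everything between them has to come from the calculation. Energies are given in electronic energy at B3LYP-D3(BJ)/def2-SVP in the gas phase, unless something else is named, and a barrier is counted from the minimum at the reactant end of the path. The charges are IAO charges and the bond orders are of Wiberg's kind, in the IAO basis.

Where does the transition state lie? The transition state lies at 36% of the stretch of the path in which the bonds change. How long are H1-O7 and H1-C1 there, and what bond order does each have? At 36% of the stretch of the path in which the bonds change the electronic energy at B3LYP-D3(BJ)/def2-SVP in the gas phase is 18.4 kcal/mol above the minimum at the reactant end of the path, with H1-O7 at 1.33 Å (bond order 0.40), H1-C1 at 1.37 Å (0.47).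

How high is the barrier at each of the two levels of the calculation? The calculation gives a barrier of 18.4 kcal/mol in electronic energy above the minimum at the reactant end of the path at B3LYP-D3(BJ)/def2-SVP in the gas phase. Next to it stands a barrier of 18.6 kcal/mol in electronic energy above the minimum at the reactant end of the path at ωB97M-V/def2-TZVP//B3LYP-D3(BJ)/def2-SVP in the gas phase.

How far have the bond changes come at the transition state? Judged by how far the bond changes have come at the transition state, 47% on average (under 40% early, over 60% late), the transition state is central; the per cent of the stretch says where it lies on the way, which is another measure. The path has a single stage.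

Back to H1. How much of H1-C1 is left near the far side of the stretch, and what has become of H1-O7? At 95% of the stretch of the path in which the bonds change the electronic energy at B3LYP-D3(BJ)/def2-SVP in the gas phase is 0.5 kcal/mol below the minimum at the reactant end of the path, with H1-O7 at 0.99 Å (bond order 0.80), H1-C1 at 2.07 Å (0.05). At 95% of that stretch the path is not yet at its end: the energy there lies 12.0 kcal/mol above the minimum at the product end of the path. The step has a reaction energy in electronic energy between the minima at the two ends of the path at B3LYP-D3(BJ)/def2-SVP in the gas phase that comes to -12.5 kcal/mol.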